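The forecaster could see the two drawn structures, the list of bonds that change, and the method and medium; no energy, length or bond order was available to it. The reactant is `C/[N:9]=[N+:5](\[CH-:3]C)[CH3:1]` and the product is `C/[N:9]=[N:5]\[CH:3](C)[CH3:1]`. As drawn, N5 carries a formal positive charge and C3 a formal negative charge in the reactant, and both charges are gone in the product. The methyl carbon C1 is bonded to N5 in the reactant and to C3 in the product. Between the two pictures C3-C1 forms and C1-N5 breaks. C1, C3 and N5 make up a ring of three atoms at the saddle point.

The forecaster reasoned that the negative charge on C3 is spread over N5 and N9, and it reasoned that this should make the carbanion a poorer nucleophile toward a saturated methyl carbon. The forecaster pictured the migrating carbon offering its bonding lobe to nitrogen and to carbon at once. It thought that such a three-centre arrangement would receive scant orbital assistance, so a demanding barrier was expected. The forecaster held that the azo unit would readily take back the electron pair of the breaking bond, and it expected this to ease the cost somewhat. On geometry, the forecaster argued that the three-centre constraint should keep the two distances balanced, with the breaking bond expected to be stretched and the forming bond expected to be the longer of the two. On position, the forecaster judged that the transition state would be central.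

The geometry comes first. The calculation places C3-C1 at 2.23 Å and C1-N5 at 1.95 Å at the transition state. For the bonding analysis, the charges are IAO charges and the bond orders are of Wiberg's kind, in the IAO basis, at B3LYP-D3(BJ)/def2-SVP on the data set's geometries. The calculation gives a C3-C1 bond order of 0.38 at the transition state and a C1-N5 bond order of 0.45. On how far each has come: C3-C1 has made 38% of its change in bond order, and C1-N5 has made 54% of its change in bond order. Over both bonds, the two forming and breaking bonds have made 46% of their change in bond order on average, and the calculation gives a synchronicity of 0.83 at the transition state. The two bonds that flank the migration are described by a C3-N5 bond order of 1.32 at the transition state and an N5-N9 bond order of 1.57. The charges of the three ring atoms come out as -0.05 e on C3, -0.31 e on C1 and -0.02 e on N5.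

The energies need a convention: the level is B3LYP-D3/TZVP in the gas phase and the energies are given in electronic energy, unless something else is named; a barrier is counted from the reactant as the data set optimised it on its own. The energies are the RGD1 data set's own, at B3LYP-D3/TZVP; the set assigned the saddle point to this reaction with a trained classifier and reports no path followed from it at a DFT level; bond orders and charges are ours, at B3LYP-D3(BJ)/def2-SVP on the data set's geometries. For the forward step the calculation gives a 53.7 kcal/mol barrier in electronic energy at B3LYP-D3/TZVP in the gas phase (above the reactant as the data set optimised it on its own). Between the two sides it gives a reaction energy of -19.6 kcal/mol in electronic energy at B3LYP-D3/TZVP in the gas phase (between the molecules of the two sides, each as the data set optimised it on its own). For the back reaction it gives a 73.3 kcal/mol reverse barrier in electronic energy at B3LYP-D3/TZVP in the gas phase (above the product as the data set optimised it on its own).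

The verdicts are taken item by item. On the forming bond: the blind forecast of 2.20 Å for C3-C1 at the transition state came out 0.03 Å too short, which counts as a hit. On the breaking bond: the forecast of 2.00 Å for C1-N5 came out 0.05 Å too long, which counts as a hit. On the position of the saddle point: the blind forecast that the transition state would be central holds: this is a central transition state. On the height: the blind forecast of 30.0 kcal/mol for the barrier in electronic energy at B3LYP-D3/TZVP in the gas phase (above the reactant as the data set optimised it on its own) came out 23.7 kcal/mol too low.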